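Read the groups off the drawing: `C[C:4](N)=[O:5].[H]/N=[C:7](/C)[CH:3](C)[CH3:9]>>C[CH:3]=[CH2:9].[H]/N=[C:7](/C)[C:4](C)(N)[OH:5]`. Partner A is `[H]/N=[C:7](/C)[CH:3](C)[CH3:9]`, which bears H9, C3, C7 and C9, and partner B is `C[C:4](N)=[O:5]`, which bears C4 and O5. In partner A, C7 is the imine carbon: it bears a methyl group and the nitrogen, and it is joined to C3. C3 carries a hydrogen, a methyl group and C9, itself a methyl carbon that carries H9. In partner B, C4 bears a methyl group, an amino group and O5 as its carbonyl oxygen.

Which bonds change? C7-C4 forms and H9-O5 forms, while C3-C7 breaks and C9-H9 breaks. C3-C9 rises to a double bond and C4-O5 drops to a single bond. The reacting atoms form a ring of six atoms at the transition state.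

What should such a step cost? The forecaster reasoned that the amino lone pair feeding the carbonyl should deactivate C4 toward attack. It reasoned that C7 would be no natural nucleophile. The forecaster expected a strong carbon-carbon bond and an alkyl carbon-hydrogen bond to break together, and expected the gain from the new bonds to be offset by trading a carbonyl pi bond for a weaker alkene pi bond. It also expected poor orbital alignment within the ring.

One convention comes in here: by bond order is meant the Wiberg bond order in the IAO basis, by charge the IAO charge, at B3LYP-D3(BJ)/def2-SVP. How far should each heavy-atom bond go? The forecaster reasoned that C3-C7 should loosen before C7 can bend toward C4. It expected C7-C4 to stay somewhat longer than C3-C7 at the transition state. The forecaster concluded that C3-C7 would be further along than C7-C4.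

How long are the four bonds at the saddle point? The optimised structure has lengths of 2.12 Å for C7-C4 and 1.13 Å for H9-O5 and 2.11 Å for C3-C7 and 1.45 Å for C9-H9 at the transition state. The forecast of 2.20 Å for C7-C4 came out 0.08 Å too long, which counts as a hit. The forecast of 2.15 Å for C3-C7 came out 0.04 Å too long, which counts as a hit. The bonds that break start from C3-C7 measuring 1.53 Å at the reactant end of the path and C9-H9 measuring 1.10 Å. The bonds that form end at C7-C4 measuring 1.55 Å at the product end of the path and H9-O5 measuring 0.97 Å.

How far has each heavy-atom bond come? C7-C4 stands at 42% of its change in bond order at the transition state, and C3-C7 stands at 57% of its change in bond order. The blind forecast that C3-C7 would be further along than C7-C4 at the transition state has the numbers leaning in its favour: they put C3-C7 ahead, though not by enough on every measure for a firm call.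

And the two bonds to the migrating hydrogen? H9-O5 stands at 63% of its change in bond order at the transition state, and C9-H9 stands at 67% of its change in bond order. At the transition state, C7-C4 is less advanced than C9-H9. At the transition state, C9-H9 and H9-O5 are about equally far along.

Where between the two ends does the saddle point lie? The saddle point is central, and the four forming and breaking bonds have made 57% of their change in bond order on average at the transition state. Along the path the bonds change in one stage, with a synchronicity of 0.91 at the transition state.

Which motion carries the atoms across? The calculation has a single imaginary frequency of 1257i cm-1. Of the stretching of the four forming and breaking bonds in the imaginary mode, C9-H9 makes up 52%, and of the stretching of the four forming and breaking bonds in the imaginary mode, H9-O5 makes up 43%.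

How high is the barrier? Unless something else is named, an energy here is an electronic energy at M06-2X/def2-TZVP on geometries from B3LYP-D3(BJ)/def2-SVP in the gas phase, and a barrier is counted from the separated molecules. On that footing the climb comes out as a 92.9 kcal/mol barrier in electronic energy above the separated molecules at M06-2X/def2-TZVP//B3LYP-D3(BJ)/def2-SVP in the gas phase. The blind forecast of 58.0 kcal/mol for the barrier in electronic energy above the separated molecules at M06-2X/def2-TZVP//B3LYP-D3(BJ)/def2-SVP in the gas phase came out 34.9 kcal/mol too low.

What does it cost to bend each partner into shape? The electronic distortion energy of partner B at B3LYP-D3(BJ)/def2-SVP in the gas phase, 19.1 kcal/mol, is smaller than that of partner A, 90.9 kcal/mol. The 90.9 kcal/mol of electronic energy to distort partner A, the 19.1 kcal/mol of electronic energy to distort partner B and the electronic interaction energy of -25.5 kcal/mol between them add up to the barrier of 84.5 kcal/mol in electronic energy above the separated molecules at B3LYP-D3(BJ)/def2-SVP in the gas phase.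

Where does the step end? The calculation arrives at a reaction energy in electronic energy between the separate, relaxed molecules of the two sides at M06-2X/def2-TZVP//B3LYP-D3(BJ)/def2-SVP in the gas phase that comes to 27.5 kcal/mol.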